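Student: In `COC(=O)OC#N`, how does the cyano group get from one oxygen to the other while carbon dioxide leaves, and how high is the climb?

Tutor: Start with what the drawing tells you, in the labelled form `C[O:7][C:1](=O)[O:6][C:2]#N`. C1 is the carbonate carbon. It carries a carbonyl oxygen and two singly bonded oxygens, O7 and O6. O7 bears the methyl group. O6 bears C2, the carbon of the cyano group, which is triply bonded to nitrogen. The products are `C[O:7][C:2]#N` and `O=[C:1]=[O:6]`. Compare the two sides and the changes can be read off. O7-C2 forms. O6-C2 breaks. C1-O7 breaks. O6 stays on C1 and leaves with it as part of carbon dioxide. The four reacting atoms C1, O7, C2 and O6 make a ring of four atoms at the transition state.

What would one expect from the structures alone? A forecaster who saw no number reasoned that C2 should be electrophilic, because the nitrogen should pull density along the triple bond. It reasoned that O7 should attack C2 with a lone pair as the leading motion, so that the O6-C2 bond would weaken in response. The forecaster thought that the C1-O7 bond would stretch only once O7 had found its new partner. The forecaster pictured a path in two stages through one barrier, where the transfer of the cyano carbon would come ahead of the loss of carbon dioxide. The transition state was expected to be central. The forecaster judged that the electrophilic carbon and the stable carbon dioxide should keep the cost of the four-membered ring in check.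

Now follow the calculation along the path. Two conventions are needed for that. Throughout, energies are given in electronic energy at B3LYP-D3(BJ)/def2-SVP in the gas phase, unless something else is named, and a barrier is counted from the minimum at the reactant end of the path. Also, by bond order is meant the Wiberg bond order in the IAO basis.

Look at the reactant end of the stretch and ask how close O7 stands to C2 there, and what the two old bonds are like: 1% into the stretch of the path in which the bonds change, the electronic energy at B3LYP-D3(BJ)/def2-SVP in the gas phase stands at 21.2 kcal/mol above the minimum at the reactant end of the path; O7-C2 is 2.05 Å long (bond order 0.07), O6-C2 is 1.33 Å long (1.08), C1-O7 is 1.33 Å long (1.05).

Where is the top? In the calculation, the transition state lies at 46% of the stretch of the path in which the bonds change. The blind forecast that the transition state would be central holds: judged by how far the bond changes have come, the transition state is central.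

Next, go beyond the top and look at the same three bonds again, with an eye on which oxygen now carries the cyano carbon: 74% into the stretch of the path in which the bonds change, the electronic energy at B3LYP-D3(BJ)/def2-SVP in the gas phase stands at 35.9 kcal/mol above the minimum at the reactant end of the path; O7-C2 is 1.36 Å long (bond order 1.01), O6-C2 is 1.93 Å long (0.16), C1-O7 is 1.81 Å long (0.27).

Do the bonds change one by one? Each has its own midpoint. O7-C2 reaches half of its change at 41% of the stretch of the path in which the bonds change, and O6-C2 reaches half of its change at 47% of that stretch. For the third bond, C1-O7 reaches half of its change at 51% of that stretch. On the sequence of the two bonds at C2, the blind forecast that O7-C2 would change before O6-C2 along the path has the numbers leaning in its favour: they put O7-C2 ahead, though not by enough on every measure for a firm call. As for the shape of the path, the forecast that the path would run in two stages does not hold: along the path the bonds change in one stage.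

That leaves your second question, the height. The path's own level yields a barrier in electronic energy above the minimum at the reactant end of the path at B3LYP-D3(BJ)/def2-SVP in the gas phase that comes to 56.6 kcal/mol. A single-point energy on the same geometries gives a barrier in electronic energy above the minimum at the reactant end of the path at ωB97M-V/def2-TZVP//B3LYP-D3(BJ)/def2-SVP in the gas phase that comes to 56.6 kcal/mol. The blind forecast of 33.0 kcal/mol for the barrier in electronic energy above the minimum at the reactant end of the path at B3LYP-D3(BJ)/def2-SVP in the gas phase came out 23.6 kcal/mol too low.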